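Start with what you can read off `N[c:8]1[cH:5][c:7](N)[nH][c:6]1N>>N[C:8]1=[CH:5][C@:7]2(N)N[C@:6]12N`: C6, C7 and C8 each carry an amino group, and C5, which stands between C7 and C8, carries one hydrogen. A class here gathers steps in which the same bonds change; in this step a carbon-carbon bond forms, an aromatic carbon-carbon bond becomes a double bond, two aromatic carbon-carbon bonds become single bonds and two aromatic carbon-nitrogen bonds become single bonds; its fellow members are steps that start from one molecule, from two public data sets, recomputed here. The class takes in which changing bonds share an atom and leaves out all else in a structure; in size the members go up to 9 non-hydrogen atoms. What is the reactant? It is one molecule, a five-membered ring of four carbons and one nitrogen, and that ring nitrogen bears a hydrogen. C6 and C7 are the two neighbours of the ring nitrogen, so an amino-bearing carbon stands on each side of it. C8 is bonded to C6, and C5 links C8 to C7. Where does the new bond go? It goes across the ring: C6-C7 forms between the two carbons that flank the ring nitrogen. What happens to the carbon-carbon bonds of the ring? C6-C8 drops to a single bond, C8-C5 rises to a double bond, and C7-C5 drops to a single bond. What does the product look like? The new bond is shared by two rings: a three-membered ring of C6, C7 and the ring nitrogen, and a four-membered ring of C6, C7, C5 and C8 that holds the one double bond. C6 and C7 each bear an amino group, the ring nitrogen and two ring carbons, and both are drawn with a defined configuration. C8 bears an amino group and C5 a hydrogen, at the two ends of the double bond. In this class one molecule passes through the saddle point; level, geometries and harmonic frequencies: B3LYP-D3(BJ)/def2-SVP; an ideal gas, 298.15 K, 1 atm; barriers count from the minimum at the reactant end of the path. To reach a free energy of activation the electronic barrier is corrected for zero-point energy, for thermal enthalpy and, through minus the temperature times its change, for entropy. This step has an electronic barrier of 81.0 kcal/mol; in free energy it stands at 79.3 kcal/mol: a correction of -1.7 kcal/mol. 58 steps of the class are counted: their median correction is -1.8 kcal/mol, and four of five run from -2.8 kcal/mol to -0.9 kcal/mol; this step's correction lies inside that range. Taking 1.8 kcal/mol off the electronic barrier of each of these steps gave the one in free energy to within 1.0 kcal/mol in at least four cases in five: the margin to keep. Applied here the rule yields 79.2 kcal/mol, the calculation 79.3 kcal/mol; that leaves 0.1 kcal/mol, which is inside the margin.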